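`c1coc([C@H:9]([F:6])[CH2:4][SiH3:3])c1`

Three drawn bonds are at stake, Si3-F6, Si3-C4 and C9-F6, in `c1coc([C@H:9]([F:6])[CH2:4][SiH3:3])c1>>[F:6][SiH3:3].c1coc([CH:9]=[CH2:4])c1`. As drawn, from left to right, this step is a four-centre beta-elimination of a 2-substituted ethylsilane. The left side is one molecule, `[F:6][C@H:9]([CH2:4][SiH3:3])c1ccco1`: a furan ring carrying a two-carbon chain through C9, with the fluorine F6 on C9 and the silyl group, Si3 with its three hydrogens, on the methylene carbon C4. C9 also holds one hydrogen and is a stereocentre as drawn. F6 and Si3 stand on neighbouring carbons, C9 and C4. The right side is two molecules. One is `[F:6][SiH3:3]`, fluorosilane, in which Si3-F6 is the new bond. The other is `[CH2:4]=[CH:9]c1ccco1`, a furan bearing a vinyl group, with C9 as the ring-bound vinyl carbon and C4 as the methylene end. Si3-C4 is gone, and so is C9-F6. C4-C9 rises to a double bond. C9 is no stereocentre on the right side. Everything here is at B3LYP-D3(BJ)/def2-SVP in the gas phase, the geometries and harmonic frequencies too; both reaction energies are taken between the separate, relaxed molecules of the two sides, the reactant side's energy being taken off the product side's; the class is one in which one molecule becomes two. The correction of this step is -2.1 kcal/mol: its reaction energy is -12.9 kcal/mol in electronic energy and -15.0 kcal/mol with zero-point energy. The correction is a change in zero-point energy, the energy that every vibration keeps even at absolute zero: two molecules made from one have fewer vibrations together than the one had. Taking every class together, over 8,144 computed steps in which one molecule becomes two, none larger than 24 non-hydrogen atoms, the corrections have their median at -3.8 kcal/mol; -5.0 kcal/mol to -2.4 kcal/mol holds four in five; a step of an unknown class can go by this: take 3.8 kcal/mol off its electronic reaction energy, give or take 1.4 kcal/mol. Narrowed to this class (158 counted steps) the median correction is -2.2 kcal/mol and four in five fall between -3.1 kcal/mol and -1.8 kcal/mol; this step's own correction lies inside that range. With the class known, take 2.2 kcal/mol off a further step's electronic reaction energy to get the one with zero-point energy, with a margin of 0.9 kcal/mol, that range's farthest reach from its median; what the margin covers is the correction's spread, not the error of a reaction energy. On this step, by the count of molecules alone, -12.9 kcal/mol less 3.8 kcal/mol gives -16.7 kcal/mol, 1.7 kcal/mol from the computed -15.0 kcal/mol: outside the count's margin of 1.4 kcal/mol. With the class's median instead, -12.9 kcal/mol less 2.2 kcal/mol makes -15.1 kcal/mol, 0.1 kcal/mol away from the computed -15.0 kcal/mol, inside the class's margin of 0.9 kcal/mol; here the class's rule comes nearer.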